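Question: of the two orientations in which `ClC#[N+][N-]c1ccccc1` and `C#CC` can join, which does the calculation favour, and what sets their transition states apart?

The ring in which the bonds change has five atoms: three come from `Cl[C:6]#[N+:3][N-:1]c1ccccc1`, namely C6, N3 and N1, and two come from `C[C:8]#[CH:2]`, namely C8 and C2. The chain runs from C6 through N3 to N1, with chlorine on C6, a phenyl group on N1, a formal positive charge on N3 and a formal negative charge on N1. The alkyne has a triple bond between C8 and C2, with a methyl group on C8 and hydrogen on C2. The ends of the chain are C6 and N1, and each end must bond to one alkyne carbon. C8 carries the methyl group and C2 does not, so two pairings are open.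

The substituted carbon at carbon path pairs C6 with C8 and N1 with C2: `Cl[C:6]#[N+:3][N-:1]c1ccccc1.C[C:8]#[CH:2]>>C[c:8]1[c:6](Cl)[n:3][n:1](-c2ccccc2)[cH:2]1`. Its product, `C[c:8]1[cH:2][n:1](-c2ccccc2)[n:3][c:6]1Cl`, has the methyl-bearing carbon bonded to the chlorine-bearing carbon. The substituted carbon at nitrogen path pairs C6 with C2 and N1 with C8: `Cl[C:6]#[N+:3][N-:1]c1ccccc1.C[C:8]#[CH:2]>>C[c:8]1[n:1](-c2ccccc2)[n:3][c:6](Cl)[cH:2]1`. Its product, `Cc1cc(Cl)nn1-c1ccccc1`, has the methyl-bearing carbon bonded to the phenyl-bearing nitrogen. Two bonds form on each path. Chlorine, phenyl and methyl stay on their atoms throughout.

That leaves four questions. How long are the new bonds at each transition state, and how far have they come? How high is each barrier? What does each product come to in energy? How evenly do the two new bonds advance?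

Following the pairing of C6 with C8 to its saddle point, one arrives at C6-C8 at 2.37 Å and N1-C2 at 2.49 Å at the transition state of the substituted carbon at carbon path. By bond order is meant the Wiberg bond order in the IAO basis, at B3LYP-D3(BJ)/def2-SVP. On average the two forming bonds stand at 14% of their change in bond order at the transition state of the substituted carbon at carbon path.

Following the pairing of C6 with C2 in the same way, one arrives at C6-C2 at 2.34 Å and N1-C8 at 2.65 Å at the transition state of the substituted carbon at nitrogen path. On average the two forming bonds stand at 12% of their change in bond order.

Both paths leave the same pair of molecules, so their barriers can be set side by side. For the heights, energies are given in electronic energy at ωB97M-V/def2-TZVP//B3LYP-D3(BJ)/def2-SVP in the gas phase and a barrier is counted from the separated molecules, unless something else is named. From the substituted carbon at nitrogen path to the substituted carbon at carbon path the barrier in electronic energy above the separated molecules at ωB97M-V/def2-TZVP//B3LYP-D3(BJ)/def2-SVP in the gas phase goes up by 1.3 kcal/mol, from 5.3 kcal/mol to 6.6 kcal/mol. With these two barriers in hand, the substituted carbon at nitrogen path is favoured over the substituted carbon at carbon path, of the paths computed.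

The two products carry the same three substituents on the ring, in different places. The reaction energy in electronic energy between the separate, relaxed molecules of the two sides at ωB97M-V/def2-TZVP//B3LYP-D3(BJ)/def2-SVP in the gas phase on the substituted carbon at nitrogen path, -115.6 kcal/mol, and that on the substituted carbon at carbon path, -115.5 kcal/mol, are about the same.

Now the transition states, one question at a time. How far have the new bonds come on the two paths, set side by side? The mean share of their change in bond order that the two forming bonds have made at the transition state of the substituted carbon at nitrogen path, 12%, and that at the transition state of the substituted carbon at carbon path, 14%, are about the same. Are the two new bonds of each pair equally advanced? The synchronicity at the transition state of the substituted carbon at carbon path, 0.91, is larger than that at the transition state of the substituted carbon at nitrogen path, 0.77, and at the transition state of the substituted carbon at carbon path, C6-C8 and N1-C2 are about equally far along. Where on the path do the saddle points stand? The transition state is early in both paths.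

What of the barriers from the geometry calculation itself? The barrier in electronic energy above the separated molecules at B3LYP-D3(BJ)/def2-SVP in the gas phase on the substituted carbon at carbon path, 2.6 kcal/mol, is higher than that on the substituted carbon at nitrogen path, 1.2 kcal/mol.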